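Before trusting any barrier, look at what is drawn. In the diene `CO[C:9]([CH:7]=[CH2:2])=[CH2:4]` a methoxy group sits on C9, the inner carbon that carries the methylene end C4; the other inner carbon, C7, bears only hydrogen and is tied to the methylene end C2. In the partner `O=C[C:1](Cl)=[CH2:5]` the carbon C1 holds both a chlorine atom and the aldehyde group, while C5 is a plain methylene end.

Which bonds must change to reach `CO[C:9]1=[CH:7][CH2:2][C@:1](Cl)(C=O)[CH2:5][CH2:4]1`? Two bonds form: C2-C1 is a new bond, and C4-C5 is a new bond. C2-C7 drops to a single bond, C9-C4 drops to a single bond, C1-C5 drops to a single bond, and C7-C9 rises to a double bond. The product as drawn is a cyclohexene in which C1, now bonded to four different groups, is a stereocentre.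

What does the saddle point look like? In the optimised structure the reacting atoms form a ring of six atoms, the approach is exo and the diene is s-cis.

How high is the barrier, and how does the answer depend on the level that is asked? A convention has to be fixed beforehand: the level is B3LYP-D3(BJ)/def2-SVP in the gas phase and the energies are given in electronic energy, unless something else is named; a barrier is counted from the separated molecules.

On its own geometries the calculation yields a barrier in electronic energy above the separated molecules at B3LYP-D3(BJ)/def2-SVP in the gas phase that comes to 6.9 kcal/mol. The accompanying energy balance is a -48.7 kcal/mol reaction energy in electronic energy between the separate, relaxed molecules of the two sides at B3LYP-D3(BJ)/def2-SVP in the gas phase.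

What happens when the same structures are handed to another level with the same basis set? The single points give a barrier in electronic energy above the separated molecules at ωB97X-D/def2-SVP//B3LYP-D3(BJ)/def2-SVP in the gas phase that comes to 12.2 kcal/mol. Beside it stands a -55.3 kcal/mol reaction energy in electronic energy between the separate, relaxed molecules of the two sides at ωB97X-D/def2-SVP//B3LYP-D3(BJ)/def2-SVP in the gas phase. As for the difference, going from B3LYP-D3(BJ)/def2-SVP to ωB97X-D/def2-SVP//B3LYP-D3(BJ)/def2-SVP, in electronic energy in the gas phase, raises the barrier, counted from the separated molecules, by 5.3 kcal/mol.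

And with another basis set? Next comes a barrier in electronic energy above the separated molecules at ωB97X-D/6-311+G(d,p)//B3LYP-D3(BJ)/def2-SVP in the gas phase that comes to 13.6 kcal/mol, and going from B3LYP-D3(BJ)/def2-SVP to ωB97X-D/6-311+G(d,p)//B3LYP-D3(BJ)/def2-SVP, in electronic energy in the gas phase, raises the barrier, counted from the separated molecules, by 6.7 kcal/mol.

The triple-zeta single points return a barrier in electronic energy above the separated molecules at ωB97X-D/def2-TZVP//B3LYP-D3(BJ)/def2-SVP in the gas phase that comes to 15.2 kcal/mol. Here going from B3LYP-D3(BJ)/def2-SVP to ωB97X-D/def2-TZVP//B3LYP-D3(BJ)/def2-SVP, in electronic energy in the gas phase, raises the barrier, counted from the separated molecules, by 8.3 kcal/mol.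

One level is still to be asked. It has a barrier in electronic energy above the separated molecules at ωB97M-V/def2-TZVP//B3LYP-D3(BJ)/def2-SVP in the gas phase that comes to 15.7 kcal/mol. Its energy balance is a -49.3 kcal/mol reaction energy in electronic energy between the separate, relaxed molecules of the two sides at ωB97M-V/def2-TZVP//B3LYP-D3(BJ)/def2-SVP in the gas phase. For the barrier, going from B3LYP-D3(BJ)/def2-SVP to ωB97M-V/def2-TZVP//B3LYP-D3(BJ)/def2-SVP, in electronic energy in the gas phase, raises the barrier, counted from the separated molecules, by 8.8 kcal/mol.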